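Notes to self on the hydrogen shift in `C/[C:3](=[CH:5]\[NH2:8])C(N)=O`. Start with what sits where. C3 and C5 are the two carbons of the double bond. C3 carries a methyl group and the primary amide group. C5 carries the amino nitrogen N8 and the hydrogen H5. In the product `C[CH:3]([C-:5]=[NH2+:8])C(N)=O` the former H5 stands on C3, which now has four single bonds, and C5 keeps only two neighbours, C3 and N8, drawn with a negative formal charge on C5 and a positive one on N8. Written with labels, the whole step is `C/[C:3](C(N)=O)=[CH:5]\[NH2:8]>>C[CH:3](C(N)=O)[C-:5]=[NH2+:8]`.

The bookkeeping is short. C5-H5 breaks and C3-H5 forms. In the drawn structures C3-C5 drops to a single bond and N8-C5 rises to a double bond. The three atoms C3, C5 and H5 make up the ring of the transition state.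

Now the view from the structures alone, ahead of any number. The forecaster reasoned that turning a conjugated alkene into a two-coordinate carbon should cost a lot of energy, and it reasoned that the amino group would soften this cost. The forecaster argued that the way back should also have a barrier of its own, so the forward barrier was expected to be the cost plus that reverse barrier. The forecaster pictured a single three-centre event with no intermediate. Because the step was expected to be strongly uphill, the forecaster concluded that the transition state should look like the product. The forecaster thought that the old bond to H5 would be largely gone while the new one would still be forming.

Two conventions, then the path. On energies: what follows is electronic energy at B3LYP-D3(BJ)/def2-SVP in the gas phase wherever nothing else is named, with each barrier counted from the minimum at the reactant end of the path. On bonding: bond orders are Wiberg bond orders in the IAO basis.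

Where does H5 stand near the start of the bond-changing stretch? The calculation gives this much: 5% into the stretch of the path in which the bonds change, the electronic energy at B3LYP-D3(BJ)/def2-SVP in the gas phase stands at 37.7 kcal/mol above the minimum at the reactant end of the path; C3-H5 is 1.76 Å long (bond order 0.06), C5-H5 is 1.13 Å long (0.87).

Next thing to look at is the region around the top, where H5 sits between the two carbons. There the calculation has it that 48% into that stretch the energy stands at 60.2 kcal/mol; C3-H5 is 1.34 Å long (bond order 0.45), C5-H5 is 1.32 Å long (0.43).

Where is the saddle point itself? According to the calculation, the transition state lies at 44% of the stretch of the path in which the bonds change. At the top the calculation gives a barrier of 60.4 kcal/mol in electronic energy above the minimum at the reactant end of the path at B3LYP-D3(BJ)/def2-SVP in the gas phase. A single point on the same geometry gives a barrier of 58.8 kcal/mol in electronic energy above the minimum at the reactant end of the path at ωB97M-V/def2-TZVP//B3LYP-D3(BJ)/def2-SVP in the gas phase.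

Now the verdicts, one by one. On the height: the blind forecast of 70.0 kcal/mol for the barrier in electronic energy above the minimum at the reactant end of the path at B3LYP-D3(BJ)/def2-SVP in the gas phase came out 9.6 kcal/mol too high. On the number of events along the path: the blind forecast that the path would run in one stage holds: along the path the bonds change in one stage. On the place of the saddle point: the forecast that the transition state would be late does not hold: judged by how far the bond changes have come, the transition state is central.

For the two bonds to H5, the calculation says that C5-H5 and C3-H5 are about equally far along at the transition state. On the sequence: the blind forecast that C5-H5 would change before C3-H5 along the path stays open: the calculation does not settle it.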